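Look at what sits on the reacting atoms, since that is all you have to start with. Here is the step as drawn: `CCC(=O)[N-:3][N+:8](C)=[CH2:7].N#CC[CH:1]=[CH2:9]>>CCC(=O)[N:3]1[N:8](C)[CH2:7][C@H:1](CC#N)[CH2:9]1`. On the left, N3 carries a propanoyl group and a formal negative charge. Its neighbour N8 carries a methyl group and a formal positive charge, and N8 is double-bonded to the methylene carbon C7. In the partner, the terminal methylene carbon C9 is double-bonded to C1, and C1 carries a cyanomethyl group. What has to change? C7-C1 forms and N3-C9 forms. C7-N8 drops to a single bond, and so does C1-C9. Walk round N3, N8, C7, C1 and C9 in the product and you count a five-membered ring.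

As drawn, from left to right, this step is a 1,3-dipolar cycloaddition of an azomethine imine to an alkene.

The saddle point has the exo shape, and it was optimised at B3LYP-D3(BJ)/def2-SVP, as were the minima on both sides. Every other level you meet in this case is a single point on those geometries. So what is open? How high is the barrier at each level? What is the reaction energy at each? And how far does each level stand from the geometry's own?

The setting, unless another is named: electronic energy, B3LYP-D3(BJ)/def2-SVP, the gas phase, with a barrier measured from the separated molecules. What do you get from the level that found the geometries? The calculation gives a barrier of 6.8 kcal/mol above the separated molecules, in electronic energy at B3LYP-D3(BJ)/def2-SVP in the gas phase.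

Now the single points. You start with a barrier of 8.9 kcal/mol above the separated molecules, in electronic energy at M06-2X/6-31G(d)//B3LYP-D3(BJ)/def2-SVP in the gas phase. Keep that name and change the basis set, and you read a barrier of 10.3 kcal/mol above the separated molecules, in electronic energy at M06-2X/6-311+G(d,p)//B3LYP-D3(BJ)/def2-SVP in the gas phase. Next in line stands a barrier of 5.9 kcal/mol above the separated molecules, in electronic energy at PBE0-D3(BJ)/def2-SVP//B3LYP-D3(BJ)/def2-SVP in the gas phase. Its partner with the other basis set has a barrier of 8.6 kcal/mol above the separated molecules, in electronic energy at PBE0-D3(BJ)/def2-TZVP//B3LYP-D3(BJ)/def2-SVP in the gas phase. And the remaining level? There you find a barrier of 10.8 kcal/mol above the separated molecules, in electronic energy at ωB97X-D/6-311+G(d,p)//B3LYP-D3(BJ)/def2-SVP in the gas phase.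

Now the two ends of the step, the relaxed molecules on each side. The geometry's own level has a -48.1 kcal/mol reaction energy between the separate, relaxed molecules of the two sides, in electronic energy at B3LYP-D3(BJ)/def2-SVP in the gas phase. The single points, in the same order, begin with a -54.4 kcal/mol reaction energy between the separate, relaxed molecules of the two sides, in electronic energy at M06-2X/6-31G(d)//B3LYP-D3(BJ)/def2-SVP in the gas phase. Then you have a -49.8 kcal/mol reaction energy between the separate, relaxed molecules of the two sides, in electronic energy at M06-2X/6-311+G(d,p)//B3LYP-D3(BJ)/def2-SVP in the gas phase. The next entry is a -57.3 kcal/mol reaction energy between the separate, relaxed molecules of the two sides, in electronic energy at PBE0-D3(BJ)/def2-SVP//B3LYP-D3(BJ)/def2-SVP in the gas phase. After it stands a -50.9 kcal/mol reaction energy between the separate, relaxed molecules of the two sides, in electronic energy at PBE0-D3(BJ)/def2-TZVP//B3LYP-D3(BJ)/def2-SVP in the gas phase. The round closes with a -51.4 kcal/mol reaction energy between the separate, relaxed molecules of the two sides, in electronic energy at ωB97X-D/6-311+G(d,p)//B3LYP-D3(BJ)/def2-SVP in the gas phase.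

What is the shift at each level? Take the barriers again in the same order. Set against B3LYP-D3(BJ)/def2-SVP, M06-2X/6-31G(d)//B3LYP-D3(BJ)/def2-SVP raises the barrier, counted from the separated molecules, by 2.1 kcal/mol; both barriers are in electronic energy in the gas phase. Set against B3LYP-D3(BJ)/def2-SVP, M06-2X/6-311+G(d,p)//B3LYP-D3(BJ)/def2-SVP raises the barrier, counted from the separated molecules, by 3.5 kcal/mol; both barriers are in electronic energy in the gas phase. Set against B3LYP-D3(BJ)/def2-SVP, PBE0-D3(BJ)/def2-SVP//B3LYP-D3(BJ)/def2-SVP moves the barrier, counted from the separated molecules, by 0.9 kcal/mol: the two values count as about the same; both barriers are in electronic energy in the gas phase. Set against B3LYP-D3(BJ)/def2-SVP, PBE0-D3(BJ)/def2-TZVP//B3LYP-D3(BJ)/def2-SVP raises the barrier, counted from the separated molecules, by 1.8 kcal/mol; both barriers are in electronic energy in the gas phase. Set against B3LYP-D3(BJ)/def2-SVP, ωB97X-D/6-311+G(d,p)//B3LYP-D3(BJ)/def2-SVP raises the barrier, counted from the separated molecules, by 4.0 kcal/mol; both barriers are in electronic energy in the gas phase.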